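In `C/[CH:7]=[CH:5]/[CH:9]=[CH:2]\[C:4](Cc1ccccc1)=[C:3]=O>>C[C@H:7]1[CH:5]=[CH:9][CH:2]=[C:4](Cc2ccccc2)[C:3]1=O`, a methyl group stands on C7, the end carbon of the diene, and C7 carries one hydrogen besides. A benzyl group stands on C4, the ketene's outer carbon, directly next to the central ketene carbon C3, which bears the oxygen and no further substituent. The reactant is a ketene whose outer carbon C4 is joined by a single bond to C2 of a diene that runs through C2, C9, C5 and C7. As drawn, the methyl group and C9 stand trans across the double bond between C7 and C5, while C5 and C4 stand cis across the double bond between C9 and C2.

C3-C7 forms, joining the central ketene carbon to the methyl-bearing end of the diene. In the same step, C5-C7 drops to a single bond, C9-C5 rises to a double bond, C2-C9 drops to a single bond, C4-C2 rises to a double bond, and C3-C4 drops to a single bond. The product is a cyclic ketone with a new ring of six carbon atoms and two double bonds in that ring. C3 is now a ring carbonyl carbon bonded to C4 and C7, and C7 is a stereocentre bearing the methyl group and one hydrogen.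

33 reactions that we have computed ourselves make up a card (the numbers of one class's reactions, counted together) of this reaction's class: each is, as drawn, a six-electron ring closure of a dienylketene to a cyclohexa-2,4-dienone; they all start from a dienylketene with an (E) methyl group on the diene's end carbon and a group on the ketene's outer carbon. At ωB97M-V/def2-TZVP//B3LYP-D3(BJ)/def2-SVP in the gas phase, all energies are electronic; a barrier counts from the minimum at the reactant end of the path. On the card the middle eight tenths of the barriers run from 4.7 kcal/mol to 10.9 kcal/mol, around a median of 8.9 kcal/mol. As an estimate for a member left out, the median of the others has a mean absolute error of 1.6 kcal/mol; for 67% of the members it lies within two kcal/mol. For this reaction the estimate, the median of the other members, is 8.9 kcal/mol. The barrier that the calculation finds for this reaction is 9.2 kcal/mol. Of the card's barriers eight in ten fill a range, and this one lies inside it. By 0.3 kcal/mol the estimate is too low: a miss smaller than the card's mean error, 1.6 kcal/mol. At the saddle point, for C3-C7 the card's middle eight tenths run from 2.16 Å to 2.32 Å, the card's estimate is 2.23 Å, the calculated length 2.23 Å.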